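Two bonds have to be made and one broken in `CC[N:7]=[C:2]=NC.C[C:8](=[O:1])[OH:5]>>CC[NH:7]/[C:2](=N/C)[O:1][C:8](C)=[O:5]`: N7-H5 and C2-O1 form, and O5-H5 breaks. As drawn, from left to right, this step is an addition of a carboxylic acid to a carbodiimide over a ring of six, giving the O-acylisourea.

Take the drawing piece by piece. The acid brings C8, which carries a methyl group, the carbonyl oxygen O1, and O5 with its hydrogen H5. The carbodiimide brings its middle carbon C2, with N7 on one side bearing the ethyl group and the other nitrogen bearing the methyl group. H5 moves from O5 to N7, and O1 attaches to C2. In the drawn product, N7-C2 drops to a single bond, C8-O5 rises to a double bond, and O1-C8 drops to a single bond.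

Two plain questions come to mind for anyone planning to use a computed barrier. How high is the barrier to this one saddle point, and how far does the figure differ from one level of theory to the next?

The saddle point and the minima on both sides were optimised at B3LYP-D3(BJ)/def2-SVP, and every other level here is a single point on those structures. The level is B3LYP-D3(BJ)/def2-SVP in the gas phase and the energies are given in electronic energy, unless something else is named; a barrier is counted from the complex of the two partners. For the saddle point, the calculation arrives at a barrier in electronic energy above the complex of the two partners at B3LYP-D3(BJ)/def2-SVP in the gas phase that comes to 15.6 kcal/mol. The path as a whole comes with a -6.1 kcal/mol reaction energy in electronic energy between the minima at the two ends of the path at B3LYP-D3(BJ)/def2-SVP in the gas phase.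

Now change one thing at a time. What happens when the functional changes and the basis set stays? That step leads to ωB97X-D/def2-SVP. The saddle point now carries a barrier in electronic energy above the complex of the two partners at ωB97X-D/def2-SVP//B3LYP-D3(BJ)/def2-SVP in the gas phase that comes to 16.9 kcal/mol. For the whole path there is a -9.2 kcal/mol reaction energy in electronic energy between the minima at the two ends of the path at ωB97X-D/def2-SVP//B3LYP-D3(BJ)/def2-SVP in the gas phase. As for the shift, set against B3LYP-D3(BJ)/def2-SVP, ωB97X-D/def2-SVP//B3LYP-D3(BJ)/def2-SVP raises the barrier, counted from the complex of the two partners, by 1.3 kcal/mol, both in electronic energy in the gas phase.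

And when that functional stays and the basis set changes? This step leads to ωB97X-D/def2-TZVP. The saddle point here carries a barrier in electronic energy above the complex of the two partners at ωB97X-D/def2-TZVP//B3LYP-D3(BJ)/def2-SVP in the gas phase that comes to 17.9 kcal/mol. The whole path comes with a -6.7 kcal/mol reaction energy in electronic energy between the minima at the two ends of the path at ωB97X-D/def2-TZVP//B3LYP-D3(BJ)/def2-SVP in the gas phase. As for this shift, set against B3LYP-D3(BJ)/def2-SVP, ωB97X-D/def2-TZVP//B3LYP-D3(BJ)/def2-SVP raises the barrier, counted from the complex of the two partners, by 2.3 kcal/mol, both in electronic energy in the gas phase.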